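In `O=[C:5]=[CH:1]Br.C[C:7]1=[CH:8]C1>>C[C@:7]12C[C@H:8]1[C@@H:1](Br)[C:5]2=O`, a bromine atom and a hydrogen atom sit on C1, which is bonded to the carbonyl carbon C5, while a methyl group sits on C7 and a hydrogen atom on C8. As drawn, from left to right, this step is a [2+2] cycloaddition of a ketene with an alkene to a cyclobutanone. The ketene is bromoketene: an oxygen atom, C5 and C1 stand in a row, joined by two double bonds, and C5 carries nothing beyond these two neighbours. The alkene is methylcyclopropene. Its three-membered ring consists of C7, C8 and an unlabelled methylene carbon bonded to both, and the double bond of the molecule joins C7 to C8. Two bonds form between the molecules. C1-C8 is a new bond from the bromine-bearing ketene carbon to the hydrogen-bearing alkene carbon. C5-C7 is a new bond from the carbonyl carbon to the methyl-bearing alkene carbon. C1-C5 drops to a single bond, and C7-C8 drops to a single bond. The carbon-oxygen double bond at C5 is drawn on both sides of the arrow, and no bond breaks as drawn. New in the product is a four-membered ring of C1, C5, C7 and C8, which shares C7-C8 with the three-membered ring. C5 is now a ring ketone carbon; C1 bears bromine and hydrogen between C5 and C8; C7 has four carbon neighbours, the methyl group among them; C8 bears its hydrogen and three carbon neighbours. The product is drawn with a defined configuration at C1, C7 and C8. B3LYP-D3(BJ)/def2-SVP, gas phase, for energies, geometries and harmonic frequencies alike; in this class two molecules meet at the saddle point, and both barriers count from the separated molecules. The energy that vibrations keep at absolute zero, the zero-point energy, differs between starting point and saddle point: that difference is added. 8.5 kcal/mol in electronic energy, 9.8 kcal/mol with zero-point energy: a correction of +1.3 kcal/mol. 86 reactions of the class are counted: their median correction is +1.4 kcal/mol, and four of five run from +0.9 kcal/mol to +1.9 kcal/mol. What to try on a further reaction of the class: add 1.4 kcal/mol, allow a margin of 0.5 kcal/mol; at least four cases in five stayed inside that. 8.5 kcal/mol plus 1.4 kcal/mol makes 9.9 kcal/mol; computed: 9.8 kcal/mol; the gap, 0.1 kcal/mol, lies inside the margin.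

How often such an estimate holds was counted on some computed cases of the class; for further cases it may hold less often.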